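Student: What happens in `s1c(C(c2c(cc[c:8]([O-:3])c2F)Cl)=O)ccc1-c1cc(Cl)c(OC)c(Cl)c1.[CH3:4][Br:2]>>c1c(cc(c(c1Cl)OC)Cl)-c1sc(cc1)C(=O)c1c(cc[c:8]([O:3][CH3:4])c1F)Cl.[Br-:2]`, and how high is its barrier?

Tutor: The forecaster pictured O3 attacking C4 from the back side, with bromide leaving. The change drawn is a halide displacement at carbon by an aryloxide. The substrate carries its charge on O3, which is bonded to C8 of a ring that also bears a fluorine and a chlorine. A ketone carbonyl ties that ring to a thiophene ring, and the thiophene carries a further benzene ring with a methoxy group and two chlorines. The bromomethane brings C4 and Br2. As drawn, O3-C4 forms and C4-Br2 breaks.

The forecaster judged this oxygen to be a much weaker nucleophile than a simple alkoxide. It reasoned that the charge would spread into the ring. It expected the ortho fluorine, the para chlorine and the meta aroyl group to pull further density away. It reasoned that the two partners should attract each other strongly and that part of this binding would be lost at the saddle point. It thought that a plain phenoxide with bromomethane would need a certain climb and that the withdrawing substituents should add to it.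

The forecaster argued that a step releasing energy should have an early transition state. It reasoned that the weak nucleophile should push that point somewhat later. It expected C4-Br2 to be stretched beyond its normal length and O3-C4 to be long beside the bond in the product.

Now to the calculation. The energies and coordinates were taken from the neural network potential OrbMol v2. The scale is gas-phase electronic energy, from the complex of both partners, unless noted. For this step the calculation shows a barrier of 13.1 kcal/mol. The blind forecast of 15.0 kcal/mol for the barrier turned out 1.9 kcal/mol too high. The path started from a single initial conformer.

Next comes the bonding at the saddle point. GFN2-xTB yielded the Wiberg bond orders and the charges. The computed structure has an O3-C4 bond order of 0.31 at the saddle and a C4-Br2 bond order of 0.59, beside a C8-O3 bond order of 1.33.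

Then the lengths. The bond that breaks is C4-Br2. The optimised structures show a C4-Br2 length of 1.96 Å at the path's reactant end and C4-Br2 at 2.36 Å at the transition state. The forecast of 2.30 Å for C4-Br2 lay 0.06 Å too short.

The bond that forms is O3-C4. Its computed values are O3-C4 at 1.44 Å at the path's product end and O3-C4 at 2.03 Å at the saddle. The forecast of 2.00 Å for O3-C4 turned out 0.03 Å too short. The potential imitates ωB97M-V/def2-TZVPD.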